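How far along its path does the saddle point of this step lie, and does the step go with its class?

Let us begin at the reactant end of the path, before any bond has started to change: `CC[C@@:6]1(C2CC2)[CH2:7][C:3](=O)[O:1]1>>CC[C:6](C1CC1)=[CH2:7].O=[C:3]=[O:1]`. The step drawn here, read from left to right, is a loss of carbon dioxide from a beta-lactone ([2+2] cycloreversion to an alkene).

Take the molecule on the left, the beta-lactone, and walk round its ring. The ring has four members: O1, C3, C7 and C6, and then back to O1. C3 is the carbonyl carbon: it carries an oxygen outside the ring by a double bond, and it is joined to O1 and to C7 by single bonds. C7 is a methylene carbon, with two hydrogens and no other group. C6 is the ring carbon joined to O1, and it has no hydrogen at all. Besides O1 and C7 it bears an ethyl group and a cyclopropyl group. The cyclopropyl group is a three-membered ring of its own, joined to C6 through one of its carbons. With four different groups on it, C6 is a stereocentre, drawn with one definite configuration.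

Now the right-hand side, where two separate molecules stand. One is an alkene: C6 and C7 are joined by a double bond, C6 carries the same ethyl and cyclopropyl groups, and C7 is a methylene end. The other is carbon dioxide, in which C3 holds O1 and the former carbonyl oxygen, each by a double bond.

Setting the two sides against each other gives the bookkeeping. Two bonds of the ring break, and they share no atom: C7-C3 breaks, and C6-O1 breaks. The other two ring bonds stay in place and change their order: C7-C6 rises to a double bond, and O1-C3 rises to a double bond. One ring thus opens into two molecules, and each of them keeps one of those two ring bonds. The stereocentre is gone on the right, where C6 is a carbon of the double bond. The ethyl group and the cyclopropyl group come across as drawn, and C6 ends as the substituted end of the alkene.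

Counted from the minimum at the reactant end of the path, the energies are electronic, at B3LYP-D3(BJ)/def2-SVP in the gas phase; how far a bond has come is measured by the share made of its change in Wiberg bond order from end to end of the path. The step has a barrier of 29.9 kcal/mol and a reaction energy of -11.3 kcal/mol. The saddle point has C7-C3 at 1.72 Å (bond order 0.64) and C6-O1 at 2.26 Å (bond order 0.14). On the mean the two breaking bonds have come 58% of their way at the saddle point; the 142 steps of its class computed alike show a median of 59%, eight of ten between 57% and 60%: this step lies at the lower edge of that span, within a point of its end. These steps split at their median reaction energy, -14.7 kcal/mol: the more downhill half has its saddle points at a median of 59%, the other half at 59%: within a point of each other: in this class the two halves do not part; this step is of the less downhill half. Beside two other classes computed alike, from the most downhill on, each with its median reaction energy and the median of how far the bonds have come at its saddle points: 3,848 steps of the kind a Diels-Alder reaction: -34.9 kcal/mol, 35%; this step's own class, 142 steps: -14.7 kcal/mol, 59%; 158 steps of the kind a loss of carbon monoxide from a furan-2,3-dione to an alpha-oxoketene: +18.8 kcal/mol, 69%. In 0 of every 100 steps of this step's class the bond that stands in C7-C3's place is further along at the saddle point than the one in C6-O1's, in 98 the other way round; in 2 the two are level or no call can be made; in this step C6-O1 is the further along. On a next step of this step's class allow for 2 points to either side of the class's median: eight of ten or more of its steps lie within that.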